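`COc1cccc([C:4]2=[CH:3][C:6](=O)[C@H:8]2OC)c1`

C6-C8 is the bond to break in `COc1cccc([C:4]2=[CH:3][C:6](=O)[C@H:8]2OC)c1>>COc1cccc(/[C:4]([CH:3]=[C:6]=O)=[CH:8]\OC)c1`. It is a single bond of the four-membered ring, and it joins the carbonyl carbon C6 to C8, the ring carbon that bears the methoxy group and one hydrogen. No pair of atoms that stands apart in the reactant is joined in the product, so no new bond forms: one bond breaks, and the rest is a reshuffling of single and double bonds.

What becomes of the three ring bonds that remain? C3-C4 drops to a single bond. C6-C3 rises to a double bond. C4-C8 rises to a double bond. C6 keeps its double bond to oxygen, so it bears two double bonds in the product, one to C3 and one to oxygen: this is the ketene end.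

Which groups stay where they are? The methoxy group stays on C8, and the methoxyphenyl ring stays on C4, with its own methoxy group meta to that attachment. C3 and C8 each keep their hydrogen. No group and no hydrogen moves from one atom to another.

What happens at the stereocentre? C8 is the one stereocentre of the reactant, and the product has none. The product has a double bond of defined geometry in its place: as drawn, the methoxy group on C8 stands on the same side as the methoxyphenyl ring on C4, and the chain through C3 stands on the opposite side.

What does the open product look like from end to end? Read from C8, the chain has a double bond to C4, a single bond to C3, a double bond to C6 and a double bond to oxygen. Reactant and product are isomers, with one molecule on each side of the arrow.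

How high is the saddle point that joins these two structures?

Each number in a solvent rests on single points at the gas-phase geometries, in electronic energy at B3LYP-D3(BJ)/def2-SVP, and is set against the gas phase; the barrier is counted from the minimum at the reactant end of the path; up to 0.5 kcal/mol counts as about the same.

The calculation finds a barrier of 22.2 kcal/mol in the gas phase for this step.

The conductor-like model raises the barrier by 1.0 kcal/mol in acetonitrile and raises it by 0.5 kcal/mol in toluene: the second counts as about the same as in the gas phase.

SMD raises the barrier by 1.2 kcal/mol in acetonitrile and raises it by 0.9 kcal/mol in toluene.

For each solvent the two continuum models, the conductor-like one and SMD, give barriers within 0.5 kcal/mol of each other.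

Charges are IAO charges.

The labelled atoms are, as drawn, C3, C4, C6 and C8, the ring carbons of the reactant: C6-C8 breaks, C6-C3 and C4-C8 each rise to a double bond, and C3-C4 drops to a single bond.

Signs aside, the labelled atoms bear about as much charge at the transition state as at the reactant end of the path.

Take 100 steps computed alike whose labelled atoms bear about as much charge, signs aside, at the transition state: acetonitrile in the conductor-like model lowers the barrier in 46 of them, leaves it about the same in 36 and raises it in 18; this step is among the 18 with the higher barrier; in SMD acetonitrile raises this step's barrier.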